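Every bond of both molecules stays in place through the step, and the start and the end carry one and the same drawing; only the arrangement about one bond is altered. The two molecules are `C1[C@H](CC[C@H](NC(=O)c2n[nH]c[c:1]2[NH:5][C:4]([c:2]2ccccc2F)=[O:3])C1)OC` (case A) and `C1N(c2nn3c(c2[C:10](=[O:12])[NH:11][c:9]2c(Cl)c(Cl)ccc2)[n:8]c(cc3O)C)CCN(C1)CC` (case B). Each shows a rotation around the bond from carbon to nitrogen of an N-aryl amide. At the moving part the drawings share one pattern: a carbonyl carbon, bonded to an oxygen and to a ring carbon, is joined to an amide nitrogen that carries one hydrogen and one ring carbon. The neural network potential OrbMol v2 provided energies and coordinates. The rings on that pattern stand the other way round in the two drawings. In case A, C4 holds, through C2, a benzene ring with a fluorine beside the point of attachment, while N5 sits on C1 of a five-membered ring with two adjacent nitrogens. The ring carbon next to C1 carries a second amide, and its nitrogen leads to a six-membered carbon ring with a methoxy group. In case B, C10 sits on a five-membered ring fused to a six-membered ring, and N11 holds, through C9, a benzene ring with two chlorines on neighbouring carbons. N8 lies in the six-membered ring, two bonds from the ring carbon that holds C10. The fused rings also bear a hydroxy group, a methyl group and an ethylpiperazine ring. The molecules differ in more than the groups beside the axis.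

The step in case A runs as follows. At the start C1 of case A stands on the side of O3, and at the end H5 does. At the start C4-N5 of case A is 1.36 Å, at the saddle point 1.44 Å, at the end 1.36 Å. The group joined through C1-N5 of case A turns as well, and C4-C2 of case A turns as well on the way. Case B follows. C9 and H11 of case B trade places: C9 is on the side of O12 at the start, H11 at the end. At the saddle point C10-N11 of case B comes to 1.45 Å; it is 1.38 Å at the start and 1.38 Å at the end. At the start the contact H11···N8 of case B is 2.0 Å, at the saddle point 2.6 Å, at the end 3.9 Å. N11-C9 of case B turns as well on the way.

How much energy does each turn take? Gas-phase electronic energy is meant, measured from the starting form. The two profiles show a climb of 22.0 kcal/mol to the saddle point for case A and a saddle point 14.0 kcal/mol above the start for case B. One starting conformer of each molecule was followed. The second minimum of case A sits 7.5 kcal/mol above the first, and the step of case B ends 5.0 kcal/mol above its start. Which climb takes the greater energy? The barrier of case A is 8.0 kcal/mol higher than that of case B. These figures belong to the paths followed here. A single transition state was found in each molecule, and more may exist. The energies themselves come with one further condition. OrbMol v2 approximates ωB97M-V with def2-TZVPD.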